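In `CC[N+:1](=[CH2:5])[C-:8](C#N)[C:2](C(F)(F)F)=[O:3]>>CC[N:1]1[CH2:5][O:3][C:2](C(F)(F)F)=[C:8]1C#N`, C5-O3 forms, N1-C5 drops to a single bond, C2-O3 drops to a single bond, and C8-C2 rises to a double bond. The step drawn here, read from left to right, is a ring closure of an acyl azomethine ylide to a 4-oxazoline. The reactant `[CH2:5]=[N+:1](CC)[C-:8](C#N)[C:2](=[O:3])C(F)(F)F` is an open chain built around N1, which carries the positive charge as drawn, an ethyl group, a double bond to the methylene end C5, and a single bond to C8. C8 carries the negative charge as drawn, along with a cyano group and a single bond to the carbonyl carbon C2. C2 bears a trifluoromethyl group and the carbonyl oxygen O3, which is the other end of the chain. The new bond ties the methylene end to that oxygen. What comes out is `CC[N:1]1[CH2:5][O:3][C:2](C(F)(F)F)=[C:8]1C#N`, a neutral five-membered ring of N1, C5, O3, C2 and C8, in which C5 now stands between nitrogen and oxygen and the one ring double bond lies between C2 and C8. Barriers from the reactant at its lowest located minimum, in electronic energy, in the gas phase, on geometries optimised at B3LYP-D3(BJ)/def2-SVP. The barrier of this step: 10.2 kcal/mol at B3LYP-D3(BJ)/def2-SVP; 8.6 kcal/mol at ωB97M-V/def2-TZVP; the move, -1.6 kcal/mol. Computed alike, 55 steps of its class show a median move of -2.0 kcal/mol; between -2.6 kcal/mol and -0.7 kcal/mol fall eight of ten moves: this step lies inside that span. For a next step computed alike expect the barrier at ωB97M-V/def2-TZVP within 1.3 kcal/mol of its barrier at B3LYP-D3(BJ)/def2-SVP plus the class's median: the sum lay that near in eight of ten or more of the steps counted. Left as it stands, this step's 10.2 kcal/mol at B3LYP-D3(BJ)/def2-SVP lies 1.6 kcal/mol from its barrier at ωB97M-V/def2-TZVP; adding the median gives 8.2 kcal/mol and leaves 0.4 kcal/mol: within the allowance. None of the 55 steps counted is this step.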